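The bonds to be made and broken stand in `CC(=O)[C:5](=O)[C:6](=[O:9])[NH:7]N>>[O+:9]#[C-:6].CC(=O)[C:5](=O)[NH:7]N`: N7-C5 forms, C6-C5 breaks and N7-C6 breaks. A class means here the same pattern of bonds that form, break or change their order, between the same elements; its members are steps of two public data sets, computed anew.

What is the starting molecule? `CC(=O)[C:5](=O)[C:6](=[O:9])[NH:7]N` is an open chain with three carbonyl carbons in a row. At one end a methyl group stands on the acetyl carbon. That carbon is bonded to C5, a ketone carbon, and C5 is bonded to C6, the carbon that bears O9. C6 also carries N7, and N7 bears one hydrogen and a terminal amino group. The drawn molecule holds no ring.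

Which atoms react, and how are they linked as drawn? The labels stand on C5, C6, N7 and O9. C6 is bonded to each of the other three, while C5 and N7 have no bond to each other in the reactant.

What happens at C6? C6-C5 breaks and N7-C6 breaks, which leaves O9 as the one neighbour of C6. C6-O9 is drawn double in the reactant and triple in `[C-:6]#[O+:9]`, carbon monoxide, with a formal negative charge on C6 and a formal positive charge on O9.

What becomes of C5 and N7? N7-C5 forms in the same step. `CC(=O)[C:5](=O)[NH:7]N` has this new bond: C5 now bears N7 where it bore C6, beside its oxygen and the acetyl group, and N7 still bears its hydrogen and its terminal amino group.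

What shape does the step take at its saddle point? Three of the four labelled atoms form a ring there, and a bond that changes lies outside it.

Gas phase, electronic energies, barriers from the minimum at the reactant end of the path; the geometries come from B3LYP-D3(BJ)/def2-SVP. From M06-2X/def2-TZVP to ωB97M-V/def2-TZVP this step's barrier goes from 53.6 kcal/mol to 53.8 kcal/mol: by +0.2 kcal/mol. Eight of ten of the 58 steps of its class computed alike show a move between -0.9 kcal/mol and +0.8 kcal/mol, with a median of +0.1 kcal/mol: this step lies inside that span. The class's median move, +0.1 kcal/mol, is small: what counts on a next step of this class computed alike is the allowance: the barrier at M06-2X/def2-TZVP with the median added came within 1.0 kcal/mol of the barrier at ωB97M-V/def2-TZVP in eight of ten or more of these steps. For this step the sum is 53.7 kcal/mol and the barrier at ωB97M-V/def2-TZVP 53.8 kcal/mol: 0.1 kcal/mol apart, within the allowance; taken as it is, the barrier at M06-2X/def2-TZVP misses that at ωB97M-V/def2-TZVP by 0.2 kcal/mol; this step is itself among the 58 steps counted.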